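We start with the drawing at the board: `c1ccc([C@@H:2]2[CH:7]=[C:5](c3ccco3)[CH2:6][N:1]=[N:8]2)cc1>>c1ccc(/[CH:2]=[CH:7]/[C:5](c2ccco2)=[CH2:6])cc1.[N:1]#[N:8]` C2 carries a phenyl group and one hydrogen, and it is bonded to N8 and to C7. C5 carries a furan ring and shares a double bond with C7. C6 is a methylene group between C5 and N1. N1 and N8 are joined by a double bond, and the atoms C2, C7, C5, C6, N1 and N8 make up a six-membered ring.

As drawn, from left to right, this step is a retro-Diels-Alder loss of dinitrogen from a 3,6-dihydropyridazine to a diene.

Reading the two sides, C6-N1 and C2-N8 break, C5-C7 drops to a single bond, C6-C5 rises to a double bond, C7-C2 rises to a double bond, and N1 and N8 leave as dinitrogen. We have one saddle point for this change, optimised with the minima on both sides at B3LYP-D3(BJ)/def2-SVP. Every other level we write down is a single point on those geometries. How high is the barrier at each level? How far apart do the two sides lie? And how large is the shift from one level to the geometry's own?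

For the energies, unless something else is named, an energy here is an electronic energy at B3LYP-D3(BJ)/def2-SVP in the gas phase, and a barrier is counted from the reactant at its lowest located minimum. For this step the calculation finds a barrier of 6.4 kcal/mol in electronic energy above the reactant at its lowest located minimum at B3LYP-D3(BJ)/def2-SVP in the gas phase. On the board next comes a barrier of 6.4 kcal/mol in electronic energy above the reactant at its lowest located minimum at B3LYP/def2-SVP//B3LYP-D3(BJ)/def2-SVP in the gas phase. Beside it we write a barrier of 5.5 kcal/mol in electronic energy above the reactant at its lowest located minimum at B3LYP-D3(BJ)/6-31G(d)//B3LYP-D3(BJ)/def2-SVP in the gas phase. Then comes a barrier of 10.0 kcal/mol in electronic energy above the reactant at its lowest located minimum at M06-2X/6-31G(d)//B3LYP-D3(BJ)/def2-SVP in the gas phase. The bottom line of this column is a barrier of 12.5 kcal/mol in electronic energy above the reactant at its lowest located minimum at ωB97X-D/def2-SVP//B3LYP-D3(BJ)/def2-SVP in the gas phase.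

Now the two ends of the step, the ring on one side and the open chain with dinitrogen on the other. We begin this second column with a reaction energy of -33.4 kcal/mol in electronic energy between the separate, relaxed molecules of the two sides at B3LYP-D3(BJ)/def2-SVP in the gas phase. Under it stands a reaction energy of -37.8 kcal/mol in electronic energy between the separate, relaxed molecules of the two sides at B3LYP/def2-SVP//B3LYP-D3(BJ)/def2-SVP in the gas phase. The next entry is a reaction energy of -32.6 kcal/mol in electronic energy between the separate, relaxed molecules of the two sides at B3LYP-D3(BJ)/6-31G(d)//B3LYP-D3(BJ)/def2-SVP in the gas phase. Then we note a reaction energy of -33.0 kcal/mol in electronic energy between the separate, relaxed molecules of the two sides at M06-2X/6-31G(d)//B3LYP-D3(BJ)/def2-SVP in the gas phase. The column closes with a reaction energy of -30.1 kcal/mol in electronic energy between the separate, relaxed molecules of the two sides at ωB97X-D/def2-SVP//B3LYP-D3(BJ)/def2-SVP in the gas phase.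

We now return to the barriers on those geometries and take the shifts in the order of the first column. Beginning with the dispersion term, at B3LYP-D3(BJ)/def2-SVP, in electronic energy, the D3(BJ) dispersion term moves the barrier, counted from the reactant at its lowest located minimum, by 0.1 kcal/mol, which counts as about the same. Next on the board, in electronic energy in the gas phase, the change from B3LYP-D3(BJ)/def2-SVP to B3LYP-D3(BJ)/6-31G(d)//B3LYP-D3(BJ)/def2-SVP moves the barrier, counted from the reactant at its lowest located minimum, by 0.9 kcal/mol, which counts as about the same. Beneath that, in electronic energy in the gas phase, the change from B3LYP-D3(BJ)/def2-SVP to M06-2X/6-31G(d)//B3LYP-D3(BJ)/def2-SVP raises the barrier, counted from the reactant at its lowest located minimum, by 3.5 kcal/mol. And at the foot of the column, in electronic energy in the gas phase, the change from B3LYP-D3(BJ)/def2-SVP to ωB97X-D/def2-SVP//B3LYP-D3(BJ)/def2-SVP raises the barrier, counted from the reactant at its lowest located minimum, by 6.1 kcal/mol.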